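Which bonds have to be made and broken here? Read them off the reaction as drawn: `C=[N:5][C:6](=C)C.N[CH:7]=[O:9]>>C=[N:5][CH:7](N)[O:9][C:6](=C)C`. N5-C7 forms, C6-O9 forms, C6-N5 breaks, and C7-O9 drops to a single bond. So C6 leaves N5 and ends up on O9, while N5 becomes attached to C7, and the amino group stays on C7. Which atoms take part? N5, C6, O9 and C7. At the saddle point these reacting atoms form a ring of four atoms.

That saddle point and the minima on both sides were optimised at B3LYP-D3(BJ)/def2-SVP in the gas phase. Those structures then stay as they are, and every other level is a single-point calculation on them. What do you want to know now? How high is the barrier at the level that found the structures? What comes out at the other levels, and how far apart do the numbers lie?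

One convention holds for everything below: barriers are counted from the separated molecules; unless something else is named they are given in electronic energy, in the gas phase, at B3LYP-D3(BJ)/def2-SVP. Start with the level that found the structures, where the calculation gives a barrier in electronic energy above the separated molecules at B3LYP-D3(BJ)/def2-SVP in the gas phase that comes to 59.9 kcal/mol. Next, take the dispersion term away and keep the basis set. This level brings a barrier in electronic energy above the separated molecules at B3LYP/def2-SVP//B3LYP-D3(BJ)/def2-SVP in the gas phase that comes to 64.7 kcal/mol. And the remaining level, with another functional and another basis set? Its single points come with a barrier in electronic energy above the separated molecules at ωB97M-V/def2-TZVP//B3LYP-D3(BJ)/def2-SVP in the gas phase that comes to 59.8 kcal/mol.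

Now, how large is each shift, taken in the same order? Begin with the dispersion term: at B3LYP-D3(BJ)/def2-SVP, in electronic energy, the D3(BJ) dispersion term lowers the barrier, counted from the separated molecules, by 4.7 kcal/mol. For the remaining level, in electronic energy in the gas phase, the change from B3LYP-D3(BJ)/def2-SVP to ωB97M-V/def2-TZVP//B3LYP-D3(BJ)/def2-SVP moves the barrier, counted from the separated molecules, by 0.1 kcal/mol, which counts as about the same.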